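In `[H]/N=[C:8]1\C[CH:7]=[N:2][C:6]1=O>>[H]/N=[C:8]1\C[CH:7]1[N:2]=[C:6]=O`, C8-C7 forms and C6-C8 breaks. A class means here the same pattern of bonds that form, break or change their order, between the same elements; its members are steps of two public data sets, computed anew.

The reactant and the product are isomers, and neither carries a formal charge. The reactant is a five-membered ring of four carbons and one nitrogen; in ring order its atoms are C6, N2, C7, an unlabelled methylene carbon and C8. C6 is a carbonyl carbon: it carries a doubly bonded oxygen and is joined to both C8 and N2. C8 carries an exocyclic imine, a doubly bonded nitrogen that bears one hydrogen, and its other ring neighbour is the methylene carbon. C7 carries one hydrogen, is joined to that same methylene carbon and is double-bonded to N2, which bears no hydrogen. C8 and C7 are therefore one atom apart in the ring, with the methylene carbon between them.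

In this step C6-N2 rises to a double bond and C7-N2 drops to a single bond. No hydrogen changes its atom, the oxygen remains on C6 and the imine nitrogen remains on C8. At the saddle point C8, C7, N2 and C6 form a ring of four atoms.

What is new in the product is a three-membered ring of C8, C7 and the methylene carbon. C7 now bears, beside its hydrogen, an isocyanate group in which N2 is double-bonded to C6 and C6 is double-bonded to its oxygen.

Gas phase, electronic energies, barriers from the minimum at the reactant end of the path; the geometries come from B3LYP-D3(BJ)/def2-SVP. From B3LYP/def2-SVP to B3LYP-D3(BJ)/def2-SVP this step's barrier goes from 81.8 kcal/mol to 82.2 kcal/mol: by +0.4 kcal/mol. Eight of ten of the 135 steps of its class computed alike show a move between -1.4 kcal/mol and +0.3 kcal/mol, with a median of -0.6 kcal/mol: this step lies over the upper end of that span. Add the class's median to a barrier at B3LYP/def2-SVP: in eight of ten or more of these steps the sum lay within 0.9 kcal/mol of the barrier at B3LYP-D3(BJ)/def2-SVP; on a next step of the class allow for as much. This step's own sum, 81.2 kcal/mol, misses its barrier at B3LYP-D3(BJ)/def2-SVP by 1.0 kcal/mol: more than the allowance; with nothing added the two barriers lie 0.4 kcal/mol apart; this step is one of the 135 steps counted.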